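`[O:13]=[N+:12]=[CH-:10].N[C:9]#[N:2]>>N[c:9]1[n:2][cH:10][n:12][o:13]1` is the first reaction and `C[CH:1]=[O:14].[NH2:4][N:7]=[O:3]>>[H]/[N:4]=[N:7]/[O:3][CH:1](C)[OH:14]` is the second reaction. How close do the barriers of the ring closure between a nitrile oxide and cyanamide and of the addition of a nitrosamine to acetaldehyde lie in electronic energy, how far apart are they in free energy, and which of the two is then the higher?

Start with the first reaction. The molecule `[O:13]=[N+:12]=[CH-:10]` is a nitrile oxide: a chain of three heavy atoms, carbon C10, nitrogen N12 and oxygen O13, with one hydrogen on C10. The drawing puts a formal negative charge on C10 and a formal positive charge on N12, and the molecule is neutral overall. Its partner `N[C:9]#[N:2]` is cyanamide, an amino group on a cyano group. C9 is the cyano carbon and N2 the cyano nitrogen; the amino nitrogen bears two hydrogens and has no label. The two ends of the three-atom chain meet the two atoms of the cyano group. C10-N2 forms and C9-O13 forms. O13-N12 drops to a single bond. The triple bond of the cyano group ends up a bond of the new ring. At the saddle point the reacting atoms C10, N12, O13, C9 and N2 form a ring of five atoms. The product `N[c:9]1[n:2][cH:10][n:12][o:13]1` keeps them joined: it is an oxadiazole with the amino group on C9 and a single ring hydrogen on C10. The formal charges of the nitrile oxide are gone from the drawing. Every hydrogen stays on the atom where it started.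

Now the second reaction. The molecule `C[CH:1]=[O:14]` is acetaldehyde, with a methyl group and a hydrogen on the carbonyl carbon C1 and with O14 for the carbonyl oxygen. The molecule `[NH2:4][N:7]=[O:3]` is the parent nitrosamine: the amino nitrogen N4 bears two hydrogens, one of them H4, and is bound to N7, which is doubly bound to the oxygen O3. The nitroso oxygen goes to the carbonyl carbon, and C1-O3 forms. The hydrogen H4 moves from the amino nitrogen to the carbonyl oxygen: N4-H4 breaks and O14-H4 forms. The bonds in between shift along. N4-N7 rises to a double bond, N7-O3 drops to a single bond, and C1-O14 drops to a single bond. At the saddle point the reacting atoms C1, O14, H4, N4, N7 and O3 form a ring of six atoms. The product `[H]/[N:4]=[N:7]/[O:3][CH:1](C)[OH:14]` is an open chain. Its carbon C1 now carries the methyl group, its old hydrogen, a hydroxyl group made of O14 and the former H4, and the oxygen O3, which leads on to N7 and then, by a double bond, to N4 with its one remaining hydrogen.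

Read off the drawings, the two have a good deal in common. In each, two small neutral molecules join into one, two bonds form, an oxygen bound to nitrogen ends up on a carbon of the partner, and a double bond between nitrogen and oxygen is drawn single at the end. They also part in many ways. One builds a ring that stays, the other passes through a ring and ends open. One starts from a molecule drawn with formal charges, the other does not. One makes a bond from carbon to nitrogen, the other a bond from oxygen to hydrogen, and only the addition to the aldehyde has a bond that breaks outright. Reading the two lists of bonds side by side, in the second reaction a hydrogen is among the atoms whose bonds form or break, in the first reaction none is; both start from two molecules and end as one.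

The level is ωB97M-V/def2-TZVP on geometries from B3LYP-D3(BJ)/def2-SVP in the gas phase throughout; each barrier is counted from the separated molecules. Zero-point and thermal terms come from a frequency calculation at B3LYP-D3(BJ)/def2-SVP, at 298.15 K. From electronic energy to free energy, the first reaction's barrier in kcal/mol reads 13.4 (electronic energy), 15.0 (zero-point energy added), 13.8 (enthalpy), 25.1 (free energy, harmonic, 1 atm), 23.2 (free energy, low modes after Grimme, 1 M). The barrier of the second reaction, kind by kind, in kcal/mol: 13.1 (electronic energy), 14.0 (with zero-point energy), 12.6 (enthalpy), 26.4 (free energy, harmonic, 1 atm), 24.5 (free energy, low modes after Grimme, 1 M). At 298.15 K a move of the standard state from 1 atm to 1 M takes 1.9 kcal/mol (RT ln 24.46) off both free-energy barriers: two molecules become one saddle point in each reaction. The low modes' treatment after Grimme moves the first reaction's barrier by 0.0 and the second's by 0.0 kcal/mol in the last step, apart from the standard state.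

For the oxadiazole ring closure and the addition to acetaldehyde, the two barriers, within 1.0 kcal/mol of each other in electronic energy, lie 1.3 kcal/mol apart in free energy (low modes after Grimme, 1 M), the second reaction's the higher. In the calculation, adding zero-point energy moves the second reaction's barrier by +0.9 and the first reaction's by +1.6 kcal/mol: the second reaction's step is the lower by 0.7 kcal/mol. Counting bonds to hydrogen off the drawings gives three for the nitrile oxide plus cyanamide and six for acetaldehyde plus the nitrosamine: above 2,500 cm-1 the first reaction has three modes in the two separate molecules and three at the saddle point, the second six and five; in both the first count equals the number of bonds to hydrogen atoms. Of the bonds to hydrogen only N4-H4 breaks, in the addition to acetaldehyde; of the two zero-point steps the modes above 2,500 cm-1 give -0.1 in the first reaction and -4.8 kcal/mol in the second, 4.7 kcal/mol apart, the lower in the second reaction; all other modes together give +1.7 in the first and +5.7 kcal/mol in the second. Set among other pairs of reactions, the zero-point step is the lower where a hydrogen is among the atoms whose bonds form or break, as in 72 of 100 pairs of this kind. For the ring closure of the nitrile oxide with cyanamide, the first reaction's zero-point step, +1.6 kcal/mol, lies between the first and the last tenth of the 528 reactions from two molecules with no hydrogen among the atoms whose bonds form or break: median +1.4, first and last tenth +0.3 and +2.2 kcal/mol. Turning to the hydrogen that goes from N4 to O14 in the addition to acetaldehyde, +0.9 kcal/mol is the second reaction's zero-point step; the 220 reactions from two molecules, where a hydrogen goes from nitrogen to oxygen, have a median of 0.0, with the first tenth at -1.6 and the last at +1.5 kcal/mol: it lies between the two tenths.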